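`[N-:6]=[N+:8]=[O:2].C[Si](C)(C)[C:3]#[CH:7]>>C[Si](C)(C)[c:3]1[o:2][n:8][n:6][cH:7]1`

`[N-:6]=[N+:8]=[O:2].COc1ccc([C:3]#[CH:7])cc1>>COc1ccc(-[c:3]2[o:2][n:8][n:6][cH:7]2)cc1`

One class holds both reactions shown: taken from left to right as drawn, either one is a 1,3-dipolar cycloaddition of nitrous oxide to an alkyne.

One change separates the two drawings: the trimethylsilyl member has a trimethylsilyl group on C3, and the 4-methoxyphenyl member has a 4-methoxyphenyl group there. Everything else gets read once, for both. Left-hand side of each: two separate molecules, nitrous oxide, drawn as the open chain O2, N8, N6 with a positive charge on N8 and a negative charge on N6, and a terminal alkyne, C3 triple-bonded to C7, with hydrogen on C7. Right-hand side of each: one molecule, a five-membered ring running C3, O2, N8, N6, C7 and back to C3. The ring has two bonds that the left-hand side lacks: O2-C3 forms and N6-C7 forms. So the two ends of the chain are now bonded to the two alkyne carbons. Nothing breaks as drawn: C3-C7, a triple bond on the left, and O2-N8 and N8-N6, drawn double on the left, are ring bonds on the right. The changed group stands directly on C3 on both sides, an atom whose bonds change. In the trimethylsilyl member silicon is the atom attached to C3. In the 4-methoxyphenyl member that atom is a carbon of the benzene ring, and the methoxy group is further off, opposite that carbon on the six-membered ring.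

Either member's reaction energy is a difference between the separate, relaxed molecules of the two sides: right-hand side less left-hand side; in the solvent model no structure is relaxed again: reactants and products stand as optimised in the gas phase; reaction energies are ranked with their signs, the more negative being the lower, and not ranked at 1.0 kcal/mol or less apart; the level B3LYP-D3(BJ)/def2-SVP and electronic energy are common to the four reaction energies.

The reaction energies in the gas phase are -40.8 kcal/mol (the trimethylsilyl member) and -46.8 kcal/mol (the 4-methoxyphenyl member); the difference comes to 6.0 kcal/mol, and the lower value belongs to the 4-methoxyphenyl member.

The trimethylsilyl member's reaction energy in a conductor-like polarizable continuum model of acetonitrile amounts to -41.4 kcal/mol, the 4-methoxyphenyl member's to -47.3 kcal/mol; the 4-methoxyphenyl member's reaction energy is the lower of the two, by 5.9 kcal/mol.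

On paper, the 4-methoxyphenyl member's reaction forwards and the trimethylsilyl member's backwards add up to an exchange, whose energy is the 4-methoxyphenyl member's reaction energy less the trimethylsilyl member's.

On going from the gas phase to the conductor-like model of acetonitrile the reaction energy of the trimethylsilyl member shifts by -0.6 kcal/mol, the one of the 4-methoxyphenyl member by -0.5 kcal/mol; that takes the difference from -6.0 kcal/mol to -5.9 kcal/mol: a change of 0.1 kcal/mol.

The count for this class covers 30 pairs built from 31 reactions: by size, reaction energies shift by 0.5 kcal/mol in the median and differences change by 0.4 kcal/mol; eight in ten differences change by no more than 0.7 kcal/mol; of 13 pairs with a lower member in the gas phase, that member is still the lower in the conductor-like model of acetonitrile in 6, the other one in none, and the call is too close in 7; this pair was itself counted for the class.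

In the case of one more pair from this class, the difference in the gas phase serves as the estimate in the conductor-like model of acetonitrile, to within 0.7 kcal/mol eight times out of ten; of the 13 ranked pairs the ranking survives in 6; a difference changes by 0.4 kcal/mol in the median, a reaction energy on its own shifts by 0.5 kcal/mol: more, though not twice as much; agreement between the two settings is counted; the accuracy of the continuum model is a separate matter.

The rule, applied to this pair, misses by 0.1 kcal/mol, within the 0.7 kcal/mol allowed; the ranking is the same both times: the 4-methoxyphenyl member lies lower in the gas phase and in the conductor-like model of acetonitrile.

How often such an estimate holds was counted on some computed cases of the class; for further cases it may hold less often.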